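The alcohol `CCCO` meets a partner with a carbon-nitrogen double bond, and two such partners are compared. The amino member is drawn as `C[CH2:8][CH2:1][OH:2].[H]/[N:3]=[CH:5]\N>>[O:2]=[CH2:1].C[CH2:8][CH:5](N)[NH2:3]`; the methyl member is drawn as `[H]/[N:3]=[CH:5]\C.C[CH2:8][CH2:1][OH:2]>>[O:2]=[CH2:1].C[CH:5]([NH2:3])[CH2:8]C`. In both, C5 carries the varied group. C5 is itself a reacting atom: it is the carbon of the double bond to N3, and it gains a bond to C8. The varied group thus sits directly on an atom that gains a bond. Both members share the same changes: C8-C5 forms, H2-N3 forms, C1-C8 breaks, O2-H2 breaks, C1-O2 rises to a double bond and C5-N3 drops to a single bond. The reacting atoms form a ring of six atoms.

From the structures the forecaster reasoned that the new carbon-carbon bond would be the difficult part of this motion. It argued that the electrophilicity of C5 should decide the barrier. The forecaster expected an amino group on C5 to push electron density into the double bond and to deactivate that carbon. It also expected the amino group to stabilize the reactant, and it reasoned that this stabilization would be lost in the saturated product. A methyl group on C5 was expected to leave that carbon electrophilic, with no such stabilization to give up. It concluded that the methyl member would have the lower barrier, and it guessed a size for the gap.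

The level is ωB97M-V/def2-TZVP//B3LYP-D3(BJ)/def2-SVP in the gas phase and the energies are given in electronic energy, unless something else is named; a barrier is counted from the complex of the two partners. Concerning the two barriers, the blind forecast that the methyl member would have the lower barrier holds: the barrier in electronic energy above the complex of the two partners at ωB97M-V/def2-TZVP//B3LYP-D3(BJ)/def2-SVP in the gas phase for the methyl member, 72.4 kcal/mol, is lower than that for the amino member, 74.1 kcal/mol. In the calculation, the barrier in electronic energy above the complex of the two partners at ωB97M-V/def2-TZVP//B3LYP-D3(BJ)/def2-SVP in the gas phase of the amino member lies 1.7 kcal/mol above that of the methyl member. The blind forecast of 4.0 kcal/mol for the gap by which the methyl member would lie below the other, both barriers taken in electronic energy above the complex of the two partners at ωB97M-V/def2-TZVP//B3LYP-D3(BJ)/def2-SVP in the gas phase, came out 2.3 kcal/mol too large.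

How far has each bond come at the two transition states? The charges are IAO charges and the bond orders are of Wiberg's kind, in the IAO basis, at B3LYP-D3(BJ)/def2-SVP. The bond to ask about is C8-C5, at the carbon that carries the group. At the transition state of the methyl member, C1-C8 is further along than C8-C5, and at the transition state of the amino member, C1-C8 is further along than C8-C5. H2 moves from O2 to N3 in the same step. For the bond it leaves, O2-H2 is further along than C8-C5 at the transition state of the methyl member, and O2-H2 is further along than C8-C5 at the transition state of the amino member. For the bond it enters, H2-N3 is further along than C8-C5 at the transition state of the methyl member, and at the transition state of the amino member, H2-N3 is further along than C8-C5. Set against the breaking carbon-carbon bond, O2-H2 is further along than C1-C8 at the transition state of the methyl member, and O2-H2 is further along than C1-C8 at the transition state of the amino member. On the hydrogen itself, O2-H2 and H2-N3 are about equally far along at the transition state of the methyl member. On average the four forming and breaking bonds stand at 60% of their change in bond order at the transition state of the methyl member, and on average the four forming and breaking bonds stand at 65% of their change in bond order at the transition state of the amino member. Placed on the path, the transition state of the methyl member is central, and the transition state of the amino member is late. Where the step ends comes next. The reaction energy in electronic energy between the minima at the two ends of the path at ωB97M-V/def2-TZVP//B3LYP-D3(BJ)/def2-SVP in the gas phase for the methyl member, 3.7 kcal/mol, is lower than that for the amino member, 12.3 kcal/mol.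

The two members are about the same in the charge on C1, the charge on H2 and the synchronicity, all at the transition state. The charges on the other reacting atoms differ. At the carbon that carries the group, the charge on C5 at the transition state of the amino member, 0.17 e, is more positive than that at the transition state of the methyl member, 0.09 e. At the nitrogen that receives H2, the charge on N3 at the transition state of the amino member, -0.44 e, is more negative than that at the transition state of the methyl member, -0.39 e, and at the oxygen that gives it up, the charge on O2 at the transition state of the methyl member, -0.51 e, is more negative than that at the transition state of the amino member, -0.48 e. C8 is the atom that passes from C1 to C5. The charge on C8 at the transition state of the amino member, -0.44 e, is more negative than that at the transition state of the methyl member, -0.39 e. How does the barrier go with the charge on C8 at the transition state?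

In this pair the lower barrier in electronic energy above the complex of the two partners at ωB97M-V/def2-TZVP//B3LYP-D3(BJ)/def2-SVP in the gas phase goes with the less negative charge on C8 at the transition state.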